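Across `CC(C)[C:3](=[O:6])[N-:4][N+:7]#[C:2]c1ccccc1>>CC(C)[c:3]1[o:6][c:2](-c2ccccc2)[n:7][n:4]1` one bond has to be made, C2-O6, and none has to be broken outright, while three bonds change their order: N4-C3, C2-N7 and C3-O6. The step drawn here, read from left to right, is a ring closure of an N-acyl nitrile imine to a 1,3,4-oxadiazole. The reactant is an open chain, and five of its atoms take part in the step: O6, C3, N4, N7 and C2, joined in that sequence. C3 is the acyl carbon. It bears an isopropyl group, is double-bonded to O6 and is single-bonded to N4. N4 carries the formal negative charge and has two neighbours, C3 and N7. N7 carries the formal positive charge and is triple-bonded to C2. C2 has one further substituent, a phenyl group. The two formal charges stand on neighbouring nitrogens, and the molecule as a whole is neutral. The carbonyl oxygen O6 stands at one end of the five-atom chain, and the carbon of the triple bond, C2, stands at the other. No hydrogen moves and no atom is lost, and the reactant and the product are isomers. The link between the two nitrogens stays in place, and neither the isopropyl group nor the phenyl group has a bond on the list of changes. The product is a five-membered ring, closed by the new bond C2-O6, with O6 now standing between C2 and C3. Written with localised bonds, the ring has N4-C3 as a double bond, C3-O6 as a single bond, and C2-N7 as a double bond in place of the triple bond. C3 still bears the isopropyl group and C2 the phenyl group, and the two formal charges are gone. The geometries come from B3LYP-D3(BJ)/def2-SVP; the barriers, electronic energies in the gas phase, count from the reactant at its lowest located minimum. From B3LYP-D3(BJ)/def2-SVP to B3LYP-D3(BJ)/def2-TZVP this step's barrier goes from 6.8 kcal/mol to 6.6 kcal/mol: by -0.2 kcal/mol. The class's own record, 97 steps computed alike: a median move of -0.2 kcal/mol, eight of ten from -0.9 kcal/mol to -0.1 kcal/mol: this step lies inside that span. The class's median move, -0.2 kcal/mol, is small: what counts on a next step of this class computed alike is the allowance: the barrier at B3LYP-D3(BJ)/def2-SVP with the median added came within 0.7 kcal/mol of the barrier at B3LYP-D3(BJ)/def2-TZVP in eight of ten or more of these steps. For this step too the sum came within the allowance: 6.6 kcal/mol, 0.0 kcal/mol from its barrier at B3LYP-D3(BJ)/def2-TZVP; taken as it is, the barrier at B3LYP-D3(BJ)/def2-SVP misses that at B3LYP-D3(BJ)/def2-TZVP by 0.2 kcal/mol; this step is itself among the 97 steps counted.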